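Study note, one step. The forecaster could see the drawn structures, the bonds that change, the level and the medium, and it could see no number from the calculation.

The reactant is `CCO[C@@H:2](C)[C:8](=O)[N:1]=[N+:7]=[N-:3]`. C8 is the carbonyl carbon, and it carries the azide group through N1, with N7 and N3 beyond. On its other side C8 is bonded to C2. C2 bears a methyl group, a hydrogen and an ethoxy oxygen. Reading across to the products, C2-C8 breaks, C2-N1 forms and N1-N7 breaks. C8-N1 rises to a double bond, N7-N3 rises to a triple bond, and N7 and N3 leave as dinitrogen. C2 keeps its oxygen, its methyl group and its hydrogen. The step drawn here, read from left to right, is a Curtius rearrangement.

One would expect a strong pull toward the products, from the new carbon-nitrogen double bond and from a very stable dinitrogen molecule. The forecaster reasoned that the ether oxygen would help C2 bear a partial positive charge as it bridged from C8 to N1. The forecaster expected a barrier a little below that of a plain alkyl case and guessed one figure for it. At the saddle point N1-N7 should be clearly stretched. C2-C8 should have just begun to lengthen, with C2 leaning toward N1. The forecaster guessed a length for each of those two bonds. It reasoned that a carbon-carbon bond still partly intact and a long new carbon-nitrogen bond would put the transition state nearer the reactant side. The forecaster concluded that the position would be early.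

Now to the calculation, and to the question of how high the climb is. For the energies that come now, barriers are counted from the reactant at its lowest located minimum; unless something else is named they are given in free energy (low modes after Grimme, 1 atm), in the gas phase, at ωB97M-V/def2-TZVP//B3LYP-D3(BJ)/def2-SVP. With the saddle point and the minima on both sides kept as optimised at B3LYP-D3(BJ)/def2-SVP, the barrier in free energy (low modes after Grimme, 1 atm) above the reactant at its lowest located minimum in the gas phase comes to 31.1 kcal/mol at B3LYP-D3(BJ)/def2-SVP, 26.6 kcal/mol at B3LYP-D3(BJ)/6-31G(d), 26.2 kcal/mol at B3LYP-D3(BJ)/def2-TZVP, 31.3 kcal/mol at PBE0-D3(BJ)/def2-TZVP and 25.4 kcal/mol at ωB97M-V/def2-TZVP. The blind forecast of 27.0 kcal/mol for the barrier in free energy (low modes after Grimme, 1 atm) above the reactant at its lowest located minimum at ωB97M-V/def2-TZVP//B3LYP-D3(BJ)/def2-SVP in the gas phase lies 1.6 kcal/mol over the calculated value and counts as a hit.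

Across the whole step the calculation arrives at a reaction energy of -71.5 kcal/mol in free energy (low modes after Grimme, 1 atm) between the separate, relaxed molecules of the two sides at ωB97M-V/def2-TZVP//B3LYP-D3(BJ)/def2-SVP in the gas phase.

Now the medium. Going from the gas phase to a conductor-like polarizable continuum model of acetonitrile at B3LYP-D3(BJ)/def2-SVP, in electronic energy, lowers the barrier, counted from the reactant at its lowest located minimum, by 1.1 kcal/mol. Next, going from the gas phase to the SMD (solvation model based on density) continuum model of acetonitrile at B3LYP-D3(BJ)/def2-SVP, in electronic energy, moves the barrier, counted from the reactant at its lowest located minimum, by 0.6 kcal/mol, which counts as about the same.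

What does the saddle point look like? In the calculation, the path runs in one stage. The optimised structure has a single imaginary frequency of 617i cm-1. Of the stretching of the three forming and breaking bonds in the imaginary mode, N1-N7 makes up 76%.

Bond by bond, then. The path opens with a C2-C8 distance of 1.53 Å at the reactant end of the path and reaches a C2-C8 distance of 1.64 Å at the transition state. The forecast of 1.78 Å for C2-C8 is 0.14 Å longer than the calculated value and counts as a hit.

The bond to the leaving nitrogen comes next, running from an N1-N7 distance of 1.24 Å at the reactant end of the path to an N1-N7 distance of 1.73 Å at the transition state. The forecast of 1.72 Å for N1-N7 is 0.01 Å shorter than the calculated value and counts as a hit.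

The bond being made stands at a C2-N1 distance of 2.26 Å, on its way to a C2-N1 distance of 1.46 Å at the product end of the path.

Now to the electrons. The bond orders are of Wiberg's kind, in the IAO basis and the charges are IAO charges, at B3LYP-D3(BJ)/def2-SVP. The saddle point carries a C2-N1 bond order of 0.12 at the transition state, a C2-C8 bond order of 0.72 and an N1-N7 bond order of 0.55. Beside these stand a C8-N1 bond order of 1.46 and an N7-N3 bond order of 2.82. For the atom leaving with N3, the calculation has a charge of 0.36 e on N7 at the reactant end of the path and a charge of 0.15 e on N7 at the transition state.

How far has each bond come? N1-N7 has covered 62% of the way to its product bond order. C2-C8 has covered 23% of the way to its product bond order. C2-N1 has covered 11% of the way to its product bond order. In sequence, along the path N1-N7 changes before C2-C8, and along the path C2-N1 lags behind N1-N7. The three forming and breaking bonds have made 32% of their change in bond order on average at the transition state, with a synchronicity of 0.53 at the transition state.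

On its position along the path: the blind forecast that the transition state would be early holds: the transition state is early.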